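`FC(F)(F)[C:5]1=[C:4](C(F)(F)F)[C@@H:1]2O[C@H:3]1[CH:6]=[CH:9]2>>FC(F)(F)[C:5]#[C:4]C(F)(F)F.o1[cH:1][cH:9][cH:6][cH:3]1`

`FC(F)(F)[C:5]1=[C:4](C(F)(F)F)[C@@:1]2(c3ccoc3)O[C@@H:3]1[CH:6]=[CH:9]2>>FC(F)(F)[C:5]#[C:4]C(F)(F)F.c1cc(-[c:1]2o[cH:3][cH:6][cH:9]2)co1`

Each of the two reactions drawn here, read from left to right, is a retro-Diels-Alder loss of an alkyne from a 7-oxanorbornadiene to a furan.

The single change between the two structures is the group on C1: the hydrogen member carries a hydrogen atom there, and the 3-furyl member carries a 3-furyl group, a furan ring attached through a ring carbon that is not bonded to its own oxygen. C1 is thus an atom that loses a bond in the reaction. Each starting molecule has a six-membered carbon ring spanned by one oxygen bridge. That bridge links the two bridgehead atoms, C1 and C3. C1 is also bonded to C4 and C9, and C3 to C5 and C6. C4 and C5 share a double bond, and each carries a trifluoromethyl group. C6 and C9 share the other ring double bond, and each carries hydrogen, as does C3 in both members. In both members C1-C4 and C3-C5 break, and no bond forms between atoms that were previously unbonded. C5-C4 rises to a triple bond, C1-C9 and C6-C3 each rise to a double bond, and C9-C6 drops to a single bond. The bridging oxygen stays on C1 and C3. The products are an alkyne with a trifluoromethyl group on each of C4 and C5, common to both members, and a furan ring made of C1, C9, C6, C3 and that oxygen. The hydrogen member gives furan itself; the 3-furyl member gives a furan with the 3-furyl group on C1, next to the ring oxygen.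

Either member's barrier starts from the reactant at its lowest located minimum; the geometries come from B3LYP-D3(BJ)/def2-SVP for both levels; the numbers compared are electronic energies in the gas phase; a gap is called only where it is larger than 1.0 kcal/mol. The barriers at M06-2X/def2-TZVP are 34.0 kcal/mol for the hydrogen member and 31.4 kcal/mol for the 3-furyl member: the 3-furyl member has the lower barrier, by 2.6 kcal/mol. At ωB97M-V/def2-TZVP one finds a barrier of 37.9 kcal/mol for the hydrogen member and of 35.7 kcal/mol for the 3-furyl member: the 3-furyl member has the lower barrier, by 2.2 kcal/mol. With the change of level the hydrogen member's barrier moves by +3.9 kcal/mol and the 3-furyl member's by +4.3 kcal/mol; the gap between the two, counted as the 3-furyl member's barrier less the hydrogen member's, changes from -2.6 kcal/mol to -2.2 kcal/mol, by 0.4 kcal/mol. Taking the counted pairs of the class together, 202 pairs of 157 reactions, a gap moves by 0.2 kcal/mol in the median where a barrier moves by 3.9 kcal/mol (sizes alone), and by 0.4 kcal/mol or less in eight pairs of ten; where the gap is called at M06-2X/def2-TZVP, in 83 pairs, the order holds at ωB97M-V/def2-TZVP in 77, turns in none and is too close to call in 6; the count takes in this pair too. Should a further pair of this class come up, take the gap at M06-2X/def2-TZVP as the estimate of the gap at ωB97M-V/def2-TZVP, usually to within 0.4 kcal/mol; the barriers themselves move at least twice as far: 3.9 kcal/mol in the median against 0.2 kcal/mol; these numbers are on the change of level alone, not on how true either level is. With 0.4 kcal/mol, the move of this pair's gap lies within the allowance of 0.4 kcal/mol; the pair's order holds: the 3-furyl member has the lower barrier at M06-2X/def2-TZVP and at ωB97M-V/def2-TZVP.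

How often such an estimate holds was counted on some computed cases of the class; for further cases it may hold less often.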